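We begin with the ring of five atoms in which the bonds change, and here is the step as drawn: `Fc1c(F)c(F)c([N:9]=[N+:3]=[N-:1])c(F)c1F.CO/[CH:5]=[CH:4]/C#N>>CO[C@@H:5]1[N:1]=[N:3][N:9](c2c(F)c(F)c(F)c(F)c2F)[C@H:4]1C#N`. As drawn, from left to right, this step is a 1,3-dipolar cycloaddition of an azide to an alkene. Around the ring we read N9, N3, N1, C5 and C4. N9 carries the aryl ring with its five fluorine atoms, C5 carries the methoxy group and C4 carries the cyano group. The new bonds are N9-C4 and N1-C5, while C4-C5 drops to a single bond and N9-N3 drops to a single bond.

Now someone at the board asks for the barrier of this one saddle point. Which number do we write down? Which kind of energy do we quote, and from which zero do we count?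

We agree on a convention: unless something else is named, barriers are counted from the separated molecules and given in electronic energy, in the gas phase, at ωB97M-V/def2-TZVP//B3LYP-D3(BJ)/def2-SVP. On those terms the calculation gives a 22.7 kcal/mol barrier above the separated molecules, in electronic energy at ωB97M-V/def2-TZVP//B3LYP-D3(BJ)/def2-SVP in the gas phase. We walk through the kinds of energy one at a time. Zero-point energy comes in next, with a 23.3 kcal/mol barrier above the separated molecules, in electronic energy with zero-point energy at ωB97M-V/def2-TZVP//B3LYP-D3(BJ)/def2-SVP in the gas phase. Enthalpy brings us to a 22.9 kcal/mol barrier above the separated molecules, in enthalpy at ωB97M-V/def2-TZVP//B3LYP-D3(BJ)/def2-SVP in the gas phase.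

The free energy of activation is the free-energy difference between the transition state and the reactants in a chosen standard state, the quantity that transition state theory places in the rate constant. We write up a 36.0 kcal/mol barrier above the separated molecules, in free energy (harmonic, 1 atm) at ωB97M-V/def2-TZVP//B3LYP-D3(BJ)/def2-SVP in the gas phase. The treatment of the low modes is the next thing to change, and we note a 37.4 kcal/mol barrier above the separated molecules, in free energy (low modes after Grimme, 1 atm) at ωB97M-V/def2-TZVP//B3LYP-D3(BJ)/def2-SVP in the gas phase. The standard state comes last. Here we have a 34.1 kcal/mol barrier above the separated molecules, in free energy (harmonic, 1 M) at ωB97M-V/def2-TZVP//B3LYP-D3(BJ)/def2-SVP in the gas phase. Beside it stands a 35.5 kcal/mol barrier above the separated molecules, in free energy (low modes after Grimme, 1 M) at ωB97M-V/def2-TZVP//B3LYP-D3(BJ)/def2-SVP in the gas phase.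

Then the zero. From where does the count start? Our next entry is a 27.8 kcal/mol barrier above the complex of the two partners, in electronic energy at ωB97M-V/def2-TZVP//B3LYP-D3(BJ)/def2-SVP in the gas phase. Beside it we write up a 30.6 kcal/mol barrier above the complex of the two partners, in free energy (harmonic, 1 M) at ωB97M-V/def2-TZVP//B3LYP-D3(BJ)/def2-SVP in the gas phase. How far apart do the two zeros lie? Counted from the complex of the two partners the barrier in electronic energy at B3LYP-D3(BJ)/def2-SVP in the gas phase is 7.1 kcal/mol higher than counted from the separated molecules. Keep basis-set superposition in mind: with a double-zeta basis, partners that sit close use each other's basis functions, so the complex and the saddle point both come out a few kcal/mol too low relative to the separated molecules.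

Where does the step lead? The path ends in a reaction energy of -8.4 kcal/mol between the minima at the two ends of the path, in electronic energy at B3LYP-D3(BJ)/def2-SVP in the gas phase. Our final entry is a reaction energy of -15.7 kcal/mol between the minima at the two ends of the path, in electronic energy at ωB97M-V/def2-TZVP//B3LYP-D3(BJ)/def2-SVP in the gas phase.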